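`C[C:9]#[N+:6][C-:5](c1ccc(C(F)(F)F)cc1)[CH:7]=[CH2:4]`

A: Start with the drawing. C9 carries a methyl group and is triple-bonded to N6, which bears the formal positive charge. C5 bears the formal negative charge and holds two groups: a benzene ring with a trifluoromethyl group para to C5, and a vinyl group, C7 joined to the methylene end C4.

B: So N6 sits between C9 and C5, and the chain C9, N6, C5, C7, C4 runs over five atoms with C9 and C4 at its two ends. What does the step do with that chain?

A: Written with its labels, the step is `C[C:9]#[N+:6][C-:5](c1ccc(C(F)(F)F)cc1)[CH:7]=[CH2:4]>>C[C:9]1=[N:6][C:5](c2ccc(C(F)(F)F)cc2)=[CH:7][CH2:4]1`

A: As drawn, from left to right, this step is a 1,5-electrocyclisation of a C-vinyl nitrile ylide.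

B: Which bonds change in the drawing?

A: C9-C4 forms. The product as drawn holds a five-membered ring and carries no formal charges. In the same step C7-C4 drops to a single bond and C5-C7 rises to a double bond. C9-N6 goes from a triple bond in the drawing to a double bond.

B: Does the methyl group on C9 take part in any of this?

A: In the drawing it stays on C9 on both sides, and the benzene ring stays on C5. N6 keeps its two neighbours, C9 and C5. C4 goes from the end of a vinyl group to a methylene group in the ring.

B: Then the numbers need their footing.

A: What follows is electronic energy at B3LYP-D3(BJ)/def2-SVP in the gas phase wherever nothing else is named, with each barrier counted from the minimum at the reactant end of the path. Bond orders are Wiberg bond orders in the IAO basis.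

B: What separates C9 and C4 on the way to the saddle point?

A: At 25% of the stretch of the path in which the bonds change the electronic energy at B3LYP-D3(BJ)/def2-SVP in the gas phase is 11.1 kcal/mol above the minimum at the reactant end of the path, with C9-C4 at 2.50 Å (bond order 0.24).

B: Where does the transition state lie?

A: The transition state comes at 32% of the stretch of the path in which the bonds change.

B: How high does it stand?

A: The calculation gives a barrier of 11.5 kcal/mol in electronic energy above the minimum at the reactant end of the path at B3LYP-D3(BJ)/def2-SVP in the gas phase. Beside it stands a barrier of 8.8 kcal/mol in electronic energy above the minimum at the reactant end of the path at ωB97M-V/def2-TZVP//B3LYP-D3(BJ)/def2-SVP in the gas phase.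

B: How far has the bond change come at that saddle point?

A: Judged by how far the bond change has come at the transition state, 24% (under 40% early, over 60% late), the transition state is early; the per cent of the stretch says where it lies on the way, which is another measure.

B: Where does the new bond between C9 and C4 reach half of its change?

A: C9-C4 reaches half of its change at 51% of the stretch of the path in which the bonds change. The path runs in one stage.

B: And what do C9 and C4 show at the last point we take?

A: At 95% of the stretch of the path in which the bonds change the electronic energy at B3LYP-D3(BJ)/def2-SVP in the gas phase is 28.2 kcal/mol below the minimum at the reactant end of the path, with C9-C4 at 1.70 Å (bond order 0.94). At 95% of that stretch the path is not yet at its end: the energy there lies 14.5 kcal/mol above the minimum at the product end of the path. The path carries a -42.7 kcal/mol reaction energy in electronic energy between the minima at the two ends of the path at B3LYP-D3(BJ)/def2-SVP in the gas phase. On the same geometries the more reliable ωB97M-V/def2-TZVP gives this step a reaction energy of -52.2 kcal/mol.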